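Let us start with what is drawn on the board. One partner is `O=[C:4]=[CH:8]F`, a ketene. C4 is the middle carbon, double-bonded to oxygen on one side and to C8 on the other. C8 carries a fluorine and a hydrogen. The other partner is `C1CCC/[CH:9]=[CH:2]/CC1`, an eight-membered carbocycle with one double bond of trans geometry between C9 and C2. Each of these two carbons carries one hydrogen and a methylene neighbour of the ring, and nothing else.

The product is `O=[C:4]1[C@@H:8](F)[C@@H:9]2CCCCCC[C@@H:2]12`. In it C8-C9 is a new bond and C4-C2 is a new bond, so a four-membered ring made of C4, C8, C9 and C2 is closed and fused onto the eight-membered one. C8-C4 drops to a single bond, and C2-C9 drops to a single bond as well. The carbonyl oxygen stays on C4, and the fluorine stays on C8, next to the ring fusion carbon C9. Three stereocentres are set, at C8, C9 and C2.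

That is the whole step as the drawings show it: two bonds form, none breaks. What we want now is the height of the saddle point between the two sides, and the energy set free on closing the ring. And then a second question: how far do these numbers depend on the level at which we ask?

We fix the convention before any energy: barriers are counted from the separated molecules; unless something else is named they are given in electronic energy, in the gas phase, at B3LYP-D3(BJ)/def2-SVP. The saddle point and the minima on both sides were optimised at that level, and every other level we look at is a single point on those geometries.

At the geometry's own level we have a barrier of 1.0 kcal/mol in electronic energy above the separated molecules at B3LYP-D3(BJ)/def2-SVP in the gas phase. For the ring closure itself we find a -54.7 kcal/mol reaction energy in electronic energy between the separate, relaxed molecules of the two sides at B3LYP-D3(BJ)/def2-SVP in the gas phase.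

Next we take the same kind of calculation with another basis set, where the result is a barrier of 2.9 kcal/mol in electronic energy above the separated molecules at B3LYP-D3(BJ)/def2-TZVP//B3LYP-D3(BJ)/def2-SVP in the gas phase. As for the shift, set against B3LYP-D3(BJ)/def2-SVP, B3LYP-D3(BJ)/def2-TZVP//B3LYP-D3(BJ)/def2-SVP raises the barrier, counted from the separated molecules, by 1.9 kcal/mol, both in electronic energy in the gas phase. The product side comes out with a -47.8 kcal/mol reaction energy in electronic energy between the separate, relaxed molecules of the two sides at B3LYP-D3(BJ)/def2-TZVP//B3LYP-D3(BJ)/def2-SVP in the gas phase.

Then comes the level whose name lacks the dispersion label, and it yields a barrier of 6.0 kcal/mol in electronic energy above the separated molecules at B3LYP/6-31G(d)//B3LYP-D3(BJ)/def2-SVP in the gas phase. Here, set against B3LYP-D3(BJ)/def2-SVP, B3LYP/6-31G(d)//B3LYP-D3(BJ)/def2-SVP raises the barrier, counted from the separated molecules, by 5.0 kcal/mol, both in electronic energy in the gas phase. Its companion number is a -49.6 kcal/mol reaction energy in electronic energy between the separate, relaxed molecules of the two sides at B3LYP/6-31G(d)//B3LYP-D3(BJ)/def2-SVP in the gas phase.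

One level remains on our board, and it brings a barrier of 4.4 kcal/mol in electronic energy above the separated molecules at ωB97X-D/6-311+G(d,p)//B3LYP-D3(BJ)/def2-SVP in the gas phase. For the ring closure it has a -58.1 kcal/mol reaction energy in electronic energy between the separate, relaxed molecules of the two sides at ωB97X-D/6-311+G(d,p)//B3LYP-D3(BJ)/def2-SVP in the gas phase. And for the barrier, set against B3LYP-D3(BJ)/def2-SVP, ωB97X-D/6-311+G(d,p)//B3LYP-D3(BJ)/def2-SVP raises the barrier, counted from the separated molecules, by 3.5 kcal/mol, both in electronic energy in the gas phase.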